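`COC(=O)[C:3]1=[CH:2]C[CH:1]=[CH:7]1.CC(=O)OC[CH:8]=[O:5]`

Start with the groups on the reacting atoms. In the five-membered ring, C3 carries the methyl ester group and sits next to C2, one end of the diene. The other end, C1, carries a hydrogen and no substituent, and a methylene links C1 to C2. On the partner, C8 is the aldehyde carbon, double-bonded to O5, and it bears an acetoxymethyl group. Here is the step as drawn: `COC(=O)[C:3]1=[CH:2]C[CH:1]=[CH:7]1.CC(=O)OC[CH:8]=[O:5]>>COC(=O)[C:3]1=[CH:7][C@@H:1]2C[C@H:2]1[O:5][C@@H:8]2COC(C)=O`.

The step drawn here, read from left to right, is a hetero-Diels-Alder reaction of a diene with a heterodienophile.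

What must change? C1-C8 forms and C2-O5 forms; C8-O5 drops to a single bond, C1-C7 drops to a single bond, C3-C2 drops to a single bond, and C7-C3 rises to a double bond.

How high should the barrier be? The forecaster reasoned that the ester group would draw electron density from the diene and so raise the barrier. It thought the acetoxy group would activate the aldehyde only mildly. The forecaster assumed that no acid or solvent would help the carbonyl along. And the energy of the reaction? The forecaster reasoned that two pi bonds would become two sigma bonds and release energy. It expected the strong carbonyl pi bond to hold that release below an all-carbon case.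

Now you need a convention: unless the sentence names something else, read every energy as electronic energy at ωB97M-V/def2-TZVP on geometries from B3LYP-D3(BJ)/def2-SVP in the gas phase and every barrier as measured from the separated molecules. The calculation gives a 17.4 kcal/mol barrier at ωB97M-V/def2-TZVP//B3LYP-D3(BJ)/def2-SVP in the gas phase, in electronic energy, above the separated molecules. On the height of this barrier, the blind forecast of 24.0 kcal/mol for the barrier in electronic energy above the separated molecules at ωB97M-V/def2-TZVP//B3LYP-D3(BJ)/def2-SVP in the gas phase lies 6.6 kcal/mol over the calculated value.

Now walk through the kinds of energy. Next comes a 20.1 kcal/mol barrier at ωB97M-V/def2-TZVP//B3LYP-D3(BJ)/def2-SVP in the gas phase, in electronic energy with zero-point energy, above the separated molecules. Then you meet a 19.1 kcal/mol barrier at ωB97M-V/def2-TZVP//B3LYP-D3(BJ)/def2-SVP in the gas phase, in enthalpy, above the separated molecules. What does free energy look like? You arrive at a 34.2 kcal/mol barrier at ωB97M-V/def2-TZVP//B3LYP-D3(BJ)/def2-SVP in the gas phase, in free energy (harmonic, 1 atm), above the separated molecules. The treatment of low modes after Grimme gives each vibration an entropy between that of a harmonic oscillator and that of a free rotor, closer to the rotor the softer the vibration, while zero-point energy and enthalpy stay harmonic. That treatment brings a 34.9 kcal/mol barrier at ωB97M-V/def2-TZVP//B3LYP-D3(BJ)/def2-SVP in the gas phase, in free energy (low modes after Grimme, 1 atm), above the separated molecules. Switch the standard state and you find a 32.3 kcal/mol barrier at ωB97M-V/def2-TZVP//B3LYP-D3(BJ)/def2-SVP in the gas phase, in free energy (harmonic, 1 M), above the separated molecules. Its partner is a 33.0 kcal/mol barrier at ωB97M-V/def2-TZVP//B3LYP-D3(BJ)/def2-SVP in the gas phase, in free energy (low modes after Grimme, 1 M), above the separated molecules.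

From where do you count? Start at the complex and you have a 23.9 kcal/mol barrier at ωB97M-V/def2-TZVP//B3LYP-D3(BJ)/def2-SVP in the gas phase, in electronic energy, above the complex of the two partners. Beside it stands a 27.7 kcal/mol barrier at ωB97M-V/def2-TZVP//B3LYP-D3(BJ)/def2-SVP in the gas phase, in free energy (low modes after Grimme, 1 atm), above the complex of the two partners.

Where does the step lead? The path has a reaction energy of -7.8 kcal/mol at ωB97M-V/def2-TZVP//B3LYP-D3(BJ)/def2-SVP in the gas phase, in electronic energy, between the minima at the two ends of the path. The geometry method gives a reaction energy of -3.9 kcal/mol at B3LYP-D3(BJ)/def2-SVP in the gas phase, in electronic energy, between the minima at the two ends of the path. The step has a reaction energy of -14.2 kcal/mol at ωB97M-V/def2-TZVP//B3LYP-D3(BJ)/def2-SVP in the gas phase, in electronic energy, between the separate, relaxed molecules of the two sides. The blind forecast of -14.0 kcal/mol for the reaction energy in electronic energy between the separate, relaxed molecules of the two sides at ωB97M-V/def2-TZVP//B3LYP-D3(BJ)/def2-SVP in the gas phase lies 0.2 kcal/mol over the calculated value and counts as a hit.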